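In `CO[C:6](C(=[OH+])/[CH:2]=[CH:4]/C(C)(C)C)=[CH2:3]>>CO[C+:6]1C(O)=[CH:2][C@@H:4](C(C)(C)C)[CH2:3]1`, the reacting atoms are C2, C3, C4 and C6. C3 is a methylene end, joined by a double bond to C6, and C6 carries a methoxy group. C4 carries a tert-butyl group and is joined by a double bond to C2. Between C2 and C6 stands the carbon of the protonated carbonyl group, with the positive charge drawn on its oxygen.

As drawn, from left to right, this step is a Nazarov cyclisation.

The bond C3-C4 forms. C3-C6 drops to a single bond. C2-C4 drops to a single bond. The bond from C2 to the carbonyl carbon rises to a double bond, and that carbon's bond to oxygen drops to a single bond. The drawn product has a five-membered ring. Its positive charge is drawn on C6, and a hydroxy group stands on the ring carbon between C6 and C2.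

How high is the barrier to this step, and which number does that word mean? The level is ωB97M-V/def2-TZVP//B3LYP-D3(BJ)/def2-SVP in the gas phase and the energies are given in electronic energy, unless something else is named; a barrier is counted from the reactant at its lowest located minimum. The step faces a 21.7 kcal/mol barrier in electronic energy above the reactant at its lowest located minimum at ωB97M-V/def2-TZVP//B3LYP-D3(BJ)/def2-SVP in the gas phase.

Does that figure move once vibrations enter? Zero-point energy is the energy of vibration that a molecule retains in its lowest vibrational state. With this term, the step faces a 20.9 kcal/mol barrier in electronic energy with zero-point energy above the reactant at its lowest located minimum at ωB97M-V/def2-TZVP//B3LYP-D3(BJ)/def2-SVP in the gas phase.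

And enthalpy? Here the calculation has a 20.4 kcal/mol barrier in enthalpy above the reactant at its lowest located minimum at ωB97M-V/def2-TZVP//B3LYP-D3(BJ)/def2-SVP in the gas phase. Going from electronic energy to enthalpy at B3LYP-D3(BJ)/def2-SVP in the gas phase lowers the barrier, counted from the reactant at its lowest located minimum, by 1.3 kcal/mol.

What does free energy give? The step faces a 21.9 kcal/mol barrier in free energy (harmonic, 1 atm) above the reactant at its lowest located minimum at ωB97M-V/def2-TZVP//B3LYP-D3(BJ)/def2-SVP in the gas phase. Going from electronic energy to free energy (harmonic, 1 atm) at B3LYP-D3(BJ)/def2-SVP in the gas phase moves the barrier, counted from the reactant at its lowest located minimum, by 0.2 kcal/mol, which counts as about the same.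

How do the low modes enter? Treated after Grimme, they give a 21.5 kcal/mol barrier in free energy (low modes after Grimme, 1 atm) above the reactant at its lowest located minimum at ωB97M-V/def2-TZVP//B3LYP-D3(BJ)/def2-SVP in the gas phase.

And the standard state? The harmonic treatment in the other standard state gives a 21.9 kcal/mol barrier in free energy (harmonic, 1 M) above the reactant at its lowest located minimum at ωB97M-V/def2-TZVP//B3LYP-D3(BJ)/def2-SVP in the gas phase. The Grimme treatment in that standard state gives a 21.5 kcal/mol barrier in free energy (low modes after Grimme, 1 M) above the reactant at its lowest located minimum at ωB97M-V/def2-TZVP//B3LYP-D3(BJ)/def2-SVP in the gas phase.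

From where is all this counted? Every barrier so far starts from the reactant at its lowest located minimum. The minimum at the reactant end of the path is a starting point of its own. From there, the step faces an 8.8 kcal/mol barrier in electronic energy above the minimum at the reactant end of the path at ωB97M-V/def2-TZVP//B3LYP-D3(BJ)/def2-SVP in the gas phase.

Where does the step lead? The step has a reaction energy in electronic energy between the minima at the two ends of the path at B3LYP-D3(BJ)/def2-SVP in the gas phase that comes to -23.5 kcal/mol. The path has a reaction energy in electronic energy between the minima at the two ends of the path at ωB97M-V/def2-TZVP//B3LYP-D3(BJ)/def2-SVP in the gas phase that comes to -26.5 kcal/mol.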